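What has to be known before any energy is asked about? The atoms, and what each of them is in its molecule. Start with `[H]/N=[C:12]1\[N:10]=[N:14][CH:8](C)[CH2:11]1>>C[CH:8]=[N+:14]=[N-:10].N=[C:12]=[CH2:11]`. The reactant of the first reaction, `[H]/N=[C:12]1\[N:10]=[N:14][CH:8](C)[CH2:11]1`, is a ring of five atoms, and every ring atom carries a label. C12 is the ring carbon that holds an imine nitrogen outside the ring by a double bond; that nitrogen bears one hydrogen and is unlabelled. N10 and N14 are the two ring nitrogens, joined to each other by a double bond, with N10 bonded to C12 and N14 bonded to C8. C8 is a ring carbon with one hydrogen and a methyl group. C11 is the ring methylene, bonded to both C8 and C12.

Which bonds must go if the ring is to end as two molecules? C12-N10 breaks and C8-C11 breaks. That leaves a fragment of three labelled atoms, C8, N14 and N10, and a fragment of two, C11 and C12. In the three-atom fragment C8-N14 rises to a double bond. The product `C[CH:8]=[N+:14]=[N-:10]` is drawn as a diazo compound, with a positive formal charge on N14, a negative one on N10, and the methyl group still on C8. The nitrogen-nitrogen bond is drawn double on both sides of the arrow. In the other fragment C11-C12 rises to a double bond. The product `N=[C:12]=[CH2:11]` has C12 doubly bonded on both sides, to C11 and to the unlabelled nitrogen: a ketenimine. At the saddle point the reacting atoms form a ring of five atoms.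

Now `C[N:7](C)[C:5](=[O:3])[C:13](O)=[CH2:1]>>C[N:7](C)[CH2:1][C:13](O)=[C:5]=[O:3]`. The reactant of the second reaction, `C[N:7](C)[C:5](=[O:3])[C:13](O)=[CH2:1]`, is an open chain. C5 is the carbonyl carbon of a dimethylamide group, O3 is its oxygen, and N7 is the amide nitrogen with its two methyl groups. C13 is bonded to C5, bears a hydroxyl group, and is doubly bonded to C1, a terminal methylene. What moves here? N7-C5 breaks and N7-C1 forms: the dimethylamino group passes from the carbonyl carbon to the methylene end. C13-C1 drops to a single bond. C5-C13 rises to a double bond. In the product `C[N:7](C)[CH2:1][C:13](O)=[C:5]=[O:3]` the carbon C5 is doubly bonded to both C13 and O3, a ketene with the hydroxyl group on C13, and C1 is a saturated methylene between N7 and C13. The carbon-oxygen bond of the carbonyl group is drawn double on both sides of the arrow. At the saddle point four of the five labelled atoms form a ring, and C5-O3, a bond that changes only in its computed order, lies outside it.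

Where are the two alike, read off the drawings alone? Each starts from one molecule. Each breaks a bond between a carbon and a nitrogen. Each ends with a carbon that holds two double bonds at once, which was absent at the start. Where do they part? The first reaction opens a ring, the second reaction starts from a chain. In the first reaction two bonds break and none forms; in the second reaction one bond forms and one breaks. Formal charges appear in a product of the first reaction alone, and oxygen is present in the second reaction alone. On the count of molecules and on hydrogen, the first reaction turns one molecule into two, the second reaction one into one; in neither is a hydrogen among the atoms whose bonds form or break.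

From where is a barrier counted, and with which method? Each barrier is counted from the minimum at the reactant end of the path; all stand at ωB97M-V/def2-TZVP on geometries from B3LYP-D3(BJ)/def2-SVP in the gas phase. What is laid on top of the electronic energy, and where does it come from? The frequencies at B3LYP-D3(BJ)/def2-SVP give the zero-point and thermal terms; the temperature is 298.15 K. How high, then, is each barrier in each kind of energy? From electronic energy to free energy, the first reaction's barrier in kcal/mol reads 70.5, 66.2 (zero-point energy added), 67.0 (enthalpy), 65.4 (free energy, harmonic, 1 atm), 65.4 (free energy, low modes after Grimme, 1 M). For the second reaction, in kcal/mol: 67.0 in electronic energy, 65.1 with zero-point energy, 64.9 as an enthalpy, 65.7 as a free energy (harmonic, 1 atm), 65.4 as a free energy (low modes after Grimme, 1 M).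

What does the step to zero-point energy do in each? In the calculation, zero-point energy shifts the first reaction's barrier by -4.3 kcal/mol and the second reaction's by -1.9 kcal/mol; 2.4 kcal/mol lies between the two steps, and the lower one is the first reaction's. What comes with the thermal terms further on? From enthalpy to free energy (harmonic, 1 atm) the second reaction's barrier shifts by +0.8 kcal/mol and the first reaction's by -1.6 kcal/mol; 2.4 kcal/mol lies between the two steps, and the higher one is the second reaction's. Is a zero-point step of this size out of the ordinary among computed reactions of its kind? Set against many others, -4.3 kcal/mol is the first reaction's zero-point step; the 1,588 computed reactions in which one molecule ends as more have a median of -4.2 kcal/mol, with the first tenth at -6.1 kcal/mol and the last at -2.3 kcal/mol: it lies between the two tenths. On the other side, among the 5,363 computed reactions in which one molecule stays one the zero-point step has a median of -2.2 kcal/mol and its first and last tenth at -3.9 kcal/mol and -0.9 kcal/mol: the second reaction's, -1.9 kcal/mol, lies between these two tenths. Does the change of standard state touch either number? Moving the standard state from 1 atm to 1 M leaves both free-energy barriers as they are: in each reaction one species goes in and one saddle point comes out. Where does that leave the two side by side? By the computed energies, the first reaction's barrier is the higher by 3.5 kcal/mol in electronic energy; in free energy (low modes after Grimme, 1 M) nothing is left of the gap: the two are equal. How often do the zero-point steps come out this way in pairs of this kind? As in 66 of 100 pairs of this kind, the reaction whose molecule ends as more has the lower zero-point step.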